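Look at the groups that sit on the reacting atoms in this reaction: `C[C:10](CO)=[CH2:1].C[C:7](=[O:8])[O:4][OH:3]>>C[C@@:10]1(CO)[CH2:1][O:3]1.C[C:7]([OH:8])=[O:4]`. As drawn, from left to right, this step is an epoxidation of an alkene by a peracid (the Prilezhaev reaction).

What carries the double bond? In `[CH2:1]=[C:10](C)CO` that bond is C1-C10. C1 is a methylene end with two hydrogens and nothing else. C10 bears two carbon groups, a methyl group and a hydroxymethyl group, and no hydrogen, so you are looking at an alkene with two quite different ends. The hydroxyl oxygen sits on the carbon next to C10 and carries no label: none of its bonds changes. And the other molecule? `C[C:7](=[O:8])[O:4][OH:3]` is the peracid. Its C7 bears a methyl group, a double bond to O8 and a single bond to O4; O4 is joined to O3, and O3 carries H3.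

Now trace the labels. Which oxygen goes to the alkene? O3, the one bearing the hydrogen. O3-O4 breaks, and O3-H3 breaks. C1-O3 forms and C10-O3 forms, while C1-C10 drops to a single bond. Where does H3 end up? On O8: H3-O8 forms. In the acid part, C7-O8 drops to a single bond and O4-C7 rises to a double bond.

What is new in the products? A three-membered ring of C1, C10 and O3, in which C10 keeps its methyl and hydroxymethyl groups and is now a stereocentre, drawn as one enantiomer. The other product is acetic acid, with the former H3 on O8 and O4 as its carbonyl oxygen.

On geometries from B3LYP-D3(BJ)/def2-SVP throughout: electronic energies in the gas phase, with barriers from the separated molecules. This step's barrier is 7.0 kcal/mol at B3LYP-D3(BJ)/def2-SVP and 9.7 kcal/mol at B3LYP-D3(BJ)/def2-TZVP: it moves by +2.7 kcal/mol. For that change the class's median is +1.9 kcal/mol over 149 steps computed alike; eight of ten lie between +0.8 kcal/mol and +3.1 kcal/mol; this step lies inside that span. Add the class's median to a barrier at B3LYP-D3(BJ)/def2-SVP: in eight of ten or more of these steps the sum lay within 1.2 kcal/mol of the barrier at B3LYP-D3(BJ)/def2-TZVP; on a next step of the class allow for as much. For this step too the sum came within the allowance: 8.9 kcal/mol, 0.8 kcal/mol from its barrier at B3LYP-D3(BJ)/def2-TZVP.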